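For the step `C[C:9](=O)[NH:5][C:7](=O)[NH2:4]>>C[C:9](=O)[NH2:4].O=[C:7]=[NH:5]`, how far does the barrier differ between two levels of theory, does the step go with its class, and what is to be allowed for on a next step of that class? As drawn, the reactant `C[C:9](=O)[NH:5][C:7]([NH2:4])=O` is acetylurea, an open chain whose central nitrogen N5 carries one hydrogen and stands between two carbonyl carbons: C9, which bears a methyl group and an oxygen, and C7, which bears an oxygen and the terminal amino nitrogen N4. In this step a carbon-nitrogen bond forms, two carbon-nitrogen bonds break and a carbon-nitrogen single bond becomes a double bond; the steps of its class, steps that start from one molecule, taken from a public data set and computed anew, all share this pattern of bonds between the same elements. The class takes in which changing bonds share an atom and leaves out all else in a structure; in size the members go up to 10 non-hydrogen atoms. The new bond C9-N4 forms between the amino nitrogen and the acetyl carbon, N5-C9 breaks, C7-N4 breaks, and N5-C7 rises to a double bond. Each of the four reacting atoms carries two of these changing bonds. At the saddle point C9, N5, C7 and N4 make up a ring of four atoms. Two molecules come out of the one: C9 now bears the amino nitrogen N4 in acetamide, `CC(N)=O`, and C7, now joined to N5 by a double bond, is the central carbon of isocyanic acid, `N=C=O`. Counted from the minimum at the reactant end of the path: electronic energies, gas phase, geometries from B3LYP-D3(BJ)/def2-SVP throughout. This step's barrier is 48.7 kcal/mol at B3LYP-D3(BJ)/def2-SVP and 48.3 kcal/mol at ωB97M-V/def2-TZVP: it moves by -0.4 kcal/mol. For that change the class's median is +0.1 kcal/mol over 162 steps computed alike; eight of ten lie between -2.4 kcal/mol and +4.5 kcal/mol; this step lies inside that span. The class's median move is small, +0.1 kcal/mol, so it is the allowance that counts; for a next step of this class computed alike, add the class's median to its barrier at B3LYP-D3(BJ)/def2-SVP and allow 4.4 kcal/mol either way for the barrier at ωB97M-V/def2-TZVP: the sum lay that near in eight of ten or more of the steps counted. 0.4 kcal/mol is this step's miss with nothing added, 0.5 kcal/mol its miss with the median added (48.7 kcal/mol gives 48.8 kcal/mol, against 48.3 kcal/mol at ωB97M-V/def2-TZVP); the second is within the allowance; for this one step adding the median widens the miss. This step belongs to the 162 steps counted.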